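`COC(=O)[c:3]1c(=O)o[cH:8][cH:9][cH:2]1.C[C:5](F)=[CH2:6]`

C3-C5 and C8-C6: are these the bonds you have to make here, and does anything have to break? Look at the reaction as drawn: `COC(=O)[c:3]1c(=O)o[cH:8][cH:9][cH:2]1.C[C:5](F)=[CH2:6]>>COC(=O)[C@@:3]12C(=O)O[C@@H:8]([CH:9]=[CH:2]1)[CH2:6][C@@:5]2(C)F`. The step drawn here, read from left to right, is a Diels-Alder reaction of a 2-pyrone with an alkene.

What do you have on the left? One molecule is a six-membered ring with a single ring oxygen, a ring carbonyl group beside that oxygen, and a methyl ester group on the carbon beyond the carbonyl. That carbon is C3, and from it the ring runs through C2 and C9 to C8, the carbon bonded to the ring oxygen. The other molecule is the alkene, with its double bond between C5 and C6.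

What sits at the reacting atoms? C3 carries the ester group and the ring carbonyl carbon, and it has no hydrogen. C8 carries one hydrogen. C5 carries a fluorine and a methyl group, and C6 is a methylene end with two hydrogens.

And on the right? You have one bicyclic molecule, in which C3 and C8 are bridgeheads linked by three bridges: C2 and C9, C5 and C6, and the ring carbonyl carbon with the ring oxygen. Yes, two bonds form: C3-C5 is a new bond, and C8-C6 is a new bond. Does any pair of atoms come apart? None does. C5-C6 drops to a single bond, as do C3-C2 and C9-C8, and C2-C9 rises to a double bond.

Reaction energies are differences between the separate, relaxed molecules of the two sides; the two levels differ in how the energy is computed, not in the structures: the geometries are those of B3LYP-D3(BJ)/def2-SVP; all energies are electronic energies in the gas phase. For this step the calculation gives a reaction energy of -13.2 kcal/mol at B3LYP/def2-SVP and of -23.5 kcal/mol at B3LYP-D3(BJ)/def2-SVP; that is a shift of -10.3 kcal/mol. For this class (317 counted steps), shifts run from -12.2 kcal/mol to -8.8 kcal/mol in eight cases of ten, with a median of -10.4 kcal/mol; this step is among those counted and lies inside that span. For a further step in this class, the reaction energy at B3LYP-D3(BJ)/def2-SVP is estimated as the one at B3LYP/def2-SVP less 10.4 kcal/mol, usually to within 1.8 kcal/mol, that span's farthest reach from its median; the margin is on the shift between the two levels alone, not on how accurate either level is. Applied to this step, the rule turns -13.2 kcal/mol into -23.6 kcal/mol (less 10.4 kcal/mol), where B3LYP-D3(BJ)/def2-SVP gives -23.5 kcal/mol, a gap of 0.1 kcal/mol, inside the margin.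

How often such an estimate holds was counted on some computed cases of the class; for further cases it may hold less often.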